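`FC(F)(F)[C:1]1=[C:5](C(F)(F)F)[C@@:9]2(c3cccc(Cl)c3)O[C@@H:7]1[CH:2]=[CH:8]2`

Bonds to be made and broken, by label: C9-C8, C7-C2, C2-C8, C9-C5, C1-C7 and C5-C1, all in `FC(F)(F)[C:1]1=[C:5](C(F)(F)F)[C@@:9]2(c3cccc(Cl)c3)O[C@@H:7]1[CH:2]=[CH:8]2>>FC(F)(F)[c:1]1[c:5](C(F)(F)F)[c:9](-c2cccc(Cl)c2)o[cH:7]1.[CH:8]#[CH:2]`. As drawn, from left to right, this step is a retro-Diels-Alder loss of an alkyne from a 7-oxanorbornadiene to a furan.

Study note on the reactant: it is a bicycle with two bridgeheads, C9 and C7, joined by one bridging oxygen. Two carbon bridges also run between them. One is the pair C5 and C1, doubly bonded to each other; the other is the pair C8 and C2, also doubly bonded to each other. As drawn, the oxygen sits in two five-membered rings, and a six-membered carbocycle runs through C9, C5, C1, C7, C2 and C8. C1 and C5 each bear a trifluoromethyl group. C2 and C8 each bear one hydrogen, and so does C7. C9 bears a chlorophenyl ring, with the chlorine meta to the point of attachment. Both bridgeheads are stereocentres as drawn.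

Now the changes. C9-C8 breaks and C7-C2 breaks: these are the two single bonds that tie the hydrogen-bearing bridge to the bridgeheads. That bridge leaves as acetylene, and C2-C8 rises to a triple bond, with one hydrogen still on each carbon. In the ring fragment, C5-C1 drops to a single bond, while C9-C5 and C1-C7 each rise to a double bond. The furan is a five-membered ring of the oxygen and four carbons, with no stereocentre left: C9 bears the chlorophenyl ring, C5 and C1 the trifluoromethyl groups, and C7 its hydrogen.

Gas phase, electronic energies, barriers from the reactant at its lowest located minimum; the geometries come from B3LYP-D3(BJ)/def2-SVP. The barrier of this step: 35.2 kcal/mol at M06-2X/def2-TZVP; 39.7 kcal/mol at ωB97M-V/def2-TZVP; the move, +4.5 kcal/mol. Among the 153 steps of its class computed alike the median move is +3.8 kcal/mol; between +3.4 kcal/mol and +4.3 kcal/mol lie eight of ten: this step lies over the upper end of that span. What to allow for on a next step of this class computed alike: 0.5 kcal/mol around the barrier at M06-2X/def2-TZVP with the class's median added, as in eight of ten or more of these steps. On this step itself 35.2 kcal/mol with the median added gives 39.0 kcal/mol, 0.7 kcal/mol from the 39.7 kcal/mol at ωB97M-V/def2-TZVP: outside that allowance.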